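The ring of atoms in which the bonds change can be read from the reaction as drawn: `CC(=O)[N-:1]/[N+:7](C)=[N:6]/C.C[C:8]#[C:9]C(F)(F)F>>CC(=O)[N:1]1[N:7](C)[N:6](C)[C:9](C(F)(F)F)=[C:8]1C`. The step drawn here, read from left to right, is a 1,3-dipolar cycloaddition of an azimine to an alkyne.

Which atoms does each molecule bring to that ring? The azimine `C/[N:6]=[N+:7](\C)[N-:1]C(C)=O` brings a chain of three nitrogens, N1, N7 and N6. N1 carries a formal negative charge, N7 carries a formal positive charge, and N7 is joined to N6 by a double bond. The alkyne `C[C:8]#[C:9]C(F)(F)F` brings two carbons, C8 and C9, joined by a triple bond. At the saddle point the reacting atoms N1, N7, N6, C9 and C8 form a ring of five atoms.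

What stands on these atoms? N1 bears an acetyl group, whose carbonyl carbon is bonded directly to N1. N7 bears a methyl group, and N6 bears another. On the alkyne, C8 bears a methyl group and C9 bears a trifluoromethyl group, with its three fluorines on the carbon next to C9. The two ends of the nitrogen chain thus differ as drawn, and the two ends of the triple bond differ as well.

Which new bonds link the two molecules? Two bonds form, N6-C9 and N1-C8. The first joins the methyl-bearing end of the chain to the carbon with the trifluoromethyl group. The second joins the acetyl-bearing end of the chain to the carbon with the methyl group. No bond breaks as drawn.

What becomes of the bonds already present in the ring atoms? N6-N7 drops to a single bond. C9-C8 drops from a triple to a double bond. N7-N1 is drawn as a single bond on each side of the arrow. The formal charges on N1 and N7 stand only on the left of the arrow.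

What does the product look like? In `CC(=O)[N:1]1[C:8](C)=[C:9](C(F)(F)F)[N:6](C)[N:7]1C` a ring of five atoms holds three nitrogens in a row and two carbons joined by a double bond. Every group stays on its atom: the acetyl group on N1, methyl groups on N7 and N6, the trifluoromethyl group on C9 and a methyl group on C8. The product is drawn with no formal charge.

Counted from the complex of the two partners, the energies are electronic, at B3LYP-D3(BJ)/def2-SVP in the gas phase; how far a bond has come is measured by the share made of its change in Wiberg bond order from end to end of the path. The barrier comes to 14.3 kcal/mol, the reaction energy to -49.2 kcal/mol. At the saddle point N6-C9 measures 2.17 Å (bond order 0.31) and N1-C8 measures 2.20 Å (bond order 0.29).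

At the saddle point the two forming bonds have come 29% of their way on the mean; its class, 158 steps computed alike, has a median of 30%, with eight of ten from 28% to 32%: this step lies at the lower edge of that span. Halved at the median of their reaction energies, -51.5 kcal/mol, these steps show a median of 29% at the saddle points of the more downhill half and of 30% in the other half: in this class the two halves do not part clearly; this step is of the less downhill half. Its class beside two others computed alike, in the order of their median reaction energies; each gives that median and the median of how far the bonds have come at the saddle points: this step's own class, 158 steps: -51.5 kcal/mol, 30%; 66 steps of the kind a transfer of two hydrogens from formic acid to a carbonyl group, drawn as one step: -17.7 kcal/mol, 42%; 67 steps of the kind a [1,7]-sigmatropic hydrogen shift: -3.7 kcal/mol, 49%.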